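`CO[C:2]1=[CH:7][C:1](=O)[C@@H:3]1C1OCCO1`

Watch bonds C1-C3, C1-C7, C2-C3 and C7-C2 as you read this step: `CO[C:2]1=[CH:7][C:1](=O)[C@@H:3]1C1OCCO1>>CO/[C:2]([CH:7]=[C:1]=O)=[CH:3]\C1OCCO1`. As drawn, from left to right, this step is an electrocyclic ring opening of a cyclobutenone to a vinylketene. What do you have on the left? It is a four-membered ring holding a ketone and one carbon-carbon double bond, with a methoxy group and a dioxolane ring as its substituents. On the right the four-membered ring is gone: you have an open chain with a ketene at one end and the dioxolane ring at the other. Now the labels. What breaks? C1-C3 breaks, the one pair of atoms joined on the left and apart on the right. What is new? No new pair of atoms is joined; the new bonds are second bonds between atoms already linked. C1-C7 rises to a double bond, and C1 then has two double bonds, one to C7 and one to oxygen: that is the ketene carbon. C2-C3 rises to a double bond as well. C7-C2 drops to a single bond. What sits at these atoms? C2 carries the methoxy group. C3 carries the dioxolane ring and a hydrogen, and C7 carries a hydrogen. C3 is a stereocentre on the left. On the right it is an alkene carbon, and the drawing puts the dioxolane ring on the same side of C2-C3 as the methoxy group. Geometries, harmonic frequencies and energies are all computed at B3LYP-D3(BJ)/def2-SVP in the gas phase; the class is one in which one molecule becomes another; both reaction energies are differences between the reactant and the product, each at its lowest located minimum, product side less reactant side. For this step the calculation gives a reaction energy of 6.0 kcal/mol in electronic energy and of 4.4 kcal/mol with zero-point energy: its correction is -1.6 kcal/mol. The correction is a change in zero-point energy, the energy that every vibration keeps even at absolute zero: as many molecules leave as entered, and what changes is how stiff the vibrations are. Leaving the class aside and counting all 14,077 computed steps in which one molecule becomes another, none larger than 26 non-hydrogen atoms, the corrections centre on a median of 0.0 kcal/mol, with four in five between -0.9 kcal/mol and +1.8 kcal/mol; where no class is known, nothing is added to the electronic reaction energy; keep a margin of 1.8 kcal/mol. -1.0 kcal/mol is the median correction of 919 counted steps of this one class; four in five of them lie from -1.3 kcal/mol to -0.6 kcal/mol; the step told here stands under that range. The class's rule gives a further step's reaction energy with zero-point energy as its electronic reaction energy less 1.0 kcal/mol, give or take 0.4 kcal/mol, that range's farthest reach from its median; such a margin covers the correction alone and says nothing of how accurate either reaction energy is. On this step the coarser rule adds nothing: 6.0 kcal/mol against 4.4 kcal/mol computed, 1.6 kcal/mol apart, inside the coarser rule's margin of 1.8 kcal/mol. By the class's median, 6.0 kcal/mol less 1.0 kcal/mol, the estimate for this step is 5.0 kcal/mol: a gap of 0.6 kcal/mol to the computed 4.4 kcal/mol, outside the class's margin of 0.4 kcal/mol; here the class's rule comes nearer.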